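`FC(F)(F)c1cccc(/[C:4]([CH3:3])=[CH:9]/[CH:5]=[O:8])c1`

Note to self: read the drawing first. C4 carries the methyl carbon C3 and a benzene ring with a trifluoromethyl group on it, and C4 is double-bonded to C9. C9 is bonded to C5, the aldehyde carbon, and O8 is the carbonyl oxygen on C5. The step as drawn is `FC(F)(F)c1cccc(/[C:4]([CH3:3])=[CH:9]/[CH:5]=[O:8])c1>>FC(F)(F)c1cccc([C:4](=[CH2:3])/[CH:9]=[CH:5]\[OH:8])c1`.

As drawn, from left to right, this step is a [1,5] sigmatropic shift of hydrogen from a methyl group, cis to the carbonyl group, to the oxygen of an enone or enal, giving a dienol.

H3 leaves C3 and ends up on O8, so the H3-C3 bond breaks and the H3-O8 bond forms. In the drawing C3-C4 rises to a double bond and C9-C5 rises to a double bond, while C4-C9 drops to a single bond and C5-O8 drops to a single bond.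

The forecaster reasoned that the methyl carbon-hydrogen bond had to break with only partial compensation from the forming oxygen-hydrogen bond. It mistakenly thought those methyl hydrogens were not acidic, though as γ hydrogens of a conjugated enal they are vinylogously acidic. The forecaster expected some relief from the oxygen end, since oxygen should accept a hydrogen better than carbon would. The ring on C4 was expected to have a mild influence. On the energy of the product, the forecaster argued that swapping a carbonyl for a carbon-carbon double bond and an oxygen-hydrogen bond should cost energy, like ordinary enolization. Conjugation in the dienol should moderate that cost, but the forecaster judged the loss of the strong carbonyl bond to be the bigger term.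

One convention covers these notes: what follows is electronic energy at ωB97M-V/def2-TZVP on geometries from B3LYP-D3(BJ)/def2-SVP in the gas phase, with each barrier counted from the reactant at its lowest located minimum, wherever nothing else is named.

How high is the climb? The calculation finds a 28.1 kcal/mol barrier in electronic energy above the reactant at its lowest located minimum at ωB97M-V/def2-TZVP//B3LYP-D3(BJ)/def2-SVP in the gas phase for this step. The blind forecast of 33.0 kcal/mol for the barrier in electronic energy above the reactant at its lowest located minimum at ωB97M-V/def2-TZVP//B3LYP-D3(BJ)/def2-SVP in the gas phase came out 4.9 kcal/mol too high.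

That number is the bare electronic one, so the next question is what each further term does. Zero-point energy is the vibrational energy a molecule keeps even in its lowest vibrational state. With that term in place, the step carries a 25.6 kcal/mol barrier in electronic energy with zero-point energy above the reactant at its lowest located minimum at ωB97M-V/def2-TZVP//B3LYP-D3(BJ)/def2-SVP in the gas phase. Enthalpy comes next, with a 24.8 kcal/mol barrier in enthalpy above the reactant at its lowest located minimum at ωB97M-V/def2-TZVP//B3LYP-D3(BJ)/def2-SVP in the gas phase. Moving on to free energy, the harmonic treatment gives a 26.4 kcal/mol barrier in free energy (harmonic, 1 atm) above the reactant at its lowest located minimum at ωB97M-V/def2-TZVP//B3LYP-D3(BJ)/def2-SVP in the gas phase. Switching the standard state gives a 26.4 kcal/mol barrier in free energy (harmonic, 1 M) above the reactant at its lowest located minimum at ωB97M-V/def2-TZVP//B3LYP-D3(BJ)/def2-SVP in the gas phase. Handling the low modes after Grimme yields a 26.3 kcal/mol barrier in free energy (low modes after Grimme, 1 atm) above the reactant at its lowest located minimum at ωB97M-V/def2-TZVP//B3LYP-D3(BJ)/def2-SVP in the gas phase. The other standard state then yields a 26.3 kcal/mol barrier in free energy (low modes after Grimme, 1 M) above the reactant at its lowest located minimum at ωB97M-V/def2-TZVP//B3LYP-D3(BJ)/def2-SVP in the gas phase.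

Now the same geometries at other levels. One set of structures, the saddle point and the minima on both sides as optimised at B3LYP-D3(BJ)/def2-SVP, gives a barrier in electronic energy above the reactant at its lowest located minimum in the gas phase of 26.2 kcal/mol at B3LYP-D3(BJ)/def2-SVP, 26.9 kcal/mol at B3LYP-D3(BJ)/def2-TZVP, 27.9 kcal/mol at M06-2X/6-311+G(d,p), 24.5 kcal/mol at PBE0-D3(BJ)/def2-SVP and 28.1 kcal/mol at ωB97M-V/def2-TZVP. First, in electronic energy in the gas phase, the change from B3LYP-D3(BJ)/def2-SVP to B3LYP-D3(BJ)/def2-TZVP//B3LYP-D3(BJ)/def2-SVP moves the barrier, counted from the reactant at its lowest located minimum, by 0.7 kcal/mol: the two values count as about the same. Next, in electronic energy in the gas phase, the change from B3LYP-D3(BJ)/def2-SVP to M06-2X/6-311+G(d,p)//B3LYP-D3(BJ)/def2-SVP raises the barrier, counted from the reactant at its lowest located minimum, by 1.7 kcal/mol. And in electronic energy in the gas phase, the change from B3LYP-D3(BJ)/def2-SVP to PBE0-D3(BJ)/def2-SVP//B3LYP-D3(BJ)/def2-SVP lowers the barrier, counted from the reactant at its lowest located minimum, by 1.7 kcal/mol.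

Last, where the step leads. The path has a reaction energy that comes to 7.4 kcal/mol in electronic energy between the minima at the two ends of the path at ωB97M-V/def2-TZVP//B3LYP-D3(BJ)/def2-SVP in the gas phase. The same path shows a reaction energy that comes to 9.7 kcal/mol in electronic energy between the minima at the two ends of the path at B3LYP-D3(BJ)/def2-SVP in the gas phase. The step comes with a reaction energy that comes to 7.6 kcal/mol in electronic energy between the reactant and the product, each at its lowest located minimum at ωB97M-V/def2-TZVP//B3LYP-D3(BJ)/def2-SVP in the gas phase. The blind forecast of 12.0 kcal/mol for the reaction energy in electronic energy between the reactant and the product, each at its lowest located minimum at ωB97M-V/def2-TZVP//B3LYP-D3(BJ)/def2-SVP in the gas phase came out 4.4 kcal/mol too high.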